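The diene `[CH2:6]=[CH:7]/[CH:1]=[CH:5]/Br` carries a bromine on C5, one end of the chain C5, C1, C7, C6; the other end, C6, is a plain methylene. In the quinone `O=C1[CH:9]=[CH:4]C(=O)C(Cl)=C1` the reacting carbons C4 and C9 each bear a hydrogen and each stand next to a carbonyl group, while the chlorine sits on the other ring alkene. C6-C9 forms and C5-C4 forms. C7-C1 rises to a double bond, while C6-C7, C1-C5 and C4-C9 drop to single bonds, and the reacting atoms make a ring of six at the endo transition state.

How high would the climb be? The forecaster reasoned that two carbonyl groups beside the reacting alkene should make the quinone a very willing partner. It thought the bromine would neither help nor hurt the diene electronically, and that it would add some cost at the bond to C5. For the reaction energy, the forecaster argued that trading two pi bonds for two sigma bonds should release much energy, and that the loss of conjugation in the quinone ring would take some of it back.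

A convention comes before any number: barriers are counted from the separated molecules; unless something else is named they are given in electronic energy, in the gas phase, at ωB97M-V/def2-TZVP//B3LYP-D3(BJ)/def2-SVP. The saddle point then stands at a barrier in electronic energy above the separated molecules at ωB97M-V/def2-TZVP//B3LYP-D3(BJ)/def2-SVP in the gas phase that comes to 13.5 kcal/mol. On the height of the climb, the blind forecast of 16.0 kcal/mol for the barrier in electronic energy above the separated molecules at ωB97M-V/def2-TZVP//B3LYP-D3(BJ)/def2-SVP in the gas phase lies 2.5 kcal/mol over the calculated value. The blind forecast of -27.0 kcal/mol for the reaction energy in electronic energy between the separate, relaxed molecules of the two sides at ωB97M-V/def2-TZVP//B3LYP-D3(BJ)/def2-SVP in the gas phase lies 17.4 kcal/mol over the calculated value.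

What does the kind of energy do to this number? With vibrations included, going from electronic energy to electronic energy with zero-point energy at B3LYP-D3(BJ)/def2-SVP in the gas phase raises the barrier, counted from the separated molecules, by 1.7 kcal/mol. As for heat content, going from electronic energy to enthalpy at B3LYP-D3(BJ)/def2-SVP in the gas phase moves the barrier, counted from the separated molecules, by 0.9 kcal/mol, which counts as about the same. The free energy is the next kind, and the calculation has a barrier in free energy (low modes after Grimme, 1 atm) above the separated molecules at ωB97M-V/def2-TZVP//B3LYP-D3(BJ)/def2-SVP in the gas phase that comes to 29.9 kcal/mol.

Which standard state is meant? A free energy for a dissolved species refers to unit molar concentration, whereas the gas convention refers to unit atmospheric pressure. At the molar reference the same saddle point has a barrier in free energy (low modes after Grimme, 1 M) above the separated molecules at ωB97M-V/def2-TZVP//B3LYP-D3(BJ)/def2-SVP in the gas phase that comes to 28.0 kcal/mol.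

From where is the count started? The two partners can form a complex on their way, and from that zero the computed result is a barrier in electronic energy above the complex of the two partners at ωB97M-V/def2-TZVP//B3LYP-D3(BJ)/def2-SVP in the gas phase that comes to 16.3 kcal/mol.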